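Let us put the reaction on the board as drawn: `C[C:1](=[CH2:2])[C:7](F)=[CH2:4].C/[N:6]=[CH:9]/c1cccnc1>>C[C:1]1=[C:7](F)[CH2:4][C@@H:9](c2cccnc2)[N:6](C)[CH2:2]1`. On the left we have the diene `[CH2:2]=[C:1](C)[C:7](=[CH2:4])F`, with a methyl group on C1 and a fluorine on C7, and its two ends are the methylene carbons C2 and C4. Beside it stands the imine `C/[N:6]=[CH:9]/c1cccnc1`, with a methyl group on N6 and a 3-pyridyl group on C9. Two bonds form, C4-C9 and C2-N6, and a six-membered ring closes. C7-C1 rises to a double bond, and C1-C2, C4-C7 and C9-N6 drop to single bonds.

Now we change one thing. The imine `CC/[CH:9]=[N:6]/C` has an ethyl group on C9 in place of the 3-pyridyl group, and the diene stays as it was. The varied group sits directly on C9, an atom that gains a bond.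

What would one look for from the structures alone? The forecaster judged that the electron demand of the imine would largely set the barrier. It reasoned that a 3-pyridyl group on C9 would pull electron density out of the imine and lower its accepting orbital. That should make C9 more electrophilic toward C4. An ethyl group on C9 should do the opposite, raising that orbital by weak donation. The forecaster expected the 3-pyridyl member to have the lower barrier and guessed a size for the gap between the two.

Unless something else is named, an energy here is an electronic energy at ωB97M-V/def2-TZVP on geometries from B3LYP-D3(BJ)/def2-SVP in the gas phase and a barrier is counted from the separated molecules. The blind forecast that the 3-pyridyl member would have the lower barrier holds: the barrier in electronic energy above the separated molecules at ωB97M-V/def2-TZVP//B3LYP-D3(BJ)/def2-SVP in the gas phase for the 3-pyridyl member, 24.6 kcal/mol, is lower than that for the ethyl member, 27.3 kcal/mol. As to the size of the gap, the blind forecast of 3.0 kcal/mol for the gap by which the 3-pyridyl member would lie below the other, both barriers taken in electronic energy above the separated molecules at ωB97M-V/def2-TZVP//B3LYP-D3(BJ)/def2-SVP in the gas phase, came out 0.3 kcal/mol too large, which counts as a hit. With the 3-pyridyl group on C9, the barrier in electronic energy above the separated molecules at ωB97M-V/def2-TZVP//B3LYP-D3(BJ)/def2-SVP in the gas phase of the 3-pyridyl member lies 2.7 kcal/mol below that of the ethyl member. A second pair of barriers stands beside these: the barrier in electronic energy above the separated molecules at B3LYP-D3(BJ)/def2-SVP in the gas phase for the ethyl member, 20.8 kcal/mol, is higher than that for the 3-pyridyl member, 17.3 kcal/mol.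

Now we look at each transition state in turn. The bond orders are of Wiberg's kind, in the IAO basis and the charges are IAO charges, at B3LYP-D3(BJ)/def2-SVP. The group stands on C9. The bonds to ask about are C4-C9 and its partner C2-N6. C2-N6 is further along than C4-C9 at the transition state of the 3-pyridyl member. Now the imine with the ethyl group: at the transition state of the ethyl member, C2-N6 and C4-C9 are about equally far along. How evenly do the two bonds change? The synchronicity at the transition state of the ethyl member, 0.98, is larger than that at the transition state of the 3-pyridyl member, 0.69. Where on the path do these saddle points stand? The transition state is central in both members. We note in passing that the two members are about the same in the mean share of their change in bond order that the two forming bonds have made and the charge on C2, all at the transition state. And where does the step end? The reaction energy in electronic energy between the separate, relaxed molecules of the two sides at ωB97M-V/def2-TZVP//B3LYP-D3(BJ)/def2-SVP in the gas phase for the ethyl member, -33.1 kcal/mol, and that for the 3-pyridyl member, -33.3 kcal/mol, are about the same.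

That leaves the two atoms of the carbon-nitrogen double bond of the imine. At the carbon, the charge on C9 at the transition state of the ethyl member, 0.03 e, is more positive than that at the transition state of the 3-pyridyl member, 0.00 e. At the nitrogen, the charge on N6 at the transition state of the 3-pyridyl member, -0.23 e, is more positive than that at the transition state of the ethyl member, -0.28 e. Does the charge on N6 go along with the barrier in this pair?

In this pair the lower barrier in electronic energy above the separated molecules at ωB97M-V/def2-TZVP//B3LYP-D3(BJ)/def2-SVP in the gas phase goes with the less negative charge on N6 at the transition state.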